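In `[N-:3]=[N+:7]=[O:9].CC(C)(C)OC(=O)[C:8](C)=[CH2:1]>>CC(C)(C)OC(=O)[C@:8]1(C)[O:9][N:7]=[N:3][CH2:1]1` two bonds have to be made, O9-C8 and N3-C1, while C8-C1 and O9-N7 each drop to a single bond; no pair of bonded atoms comes apart as drawn. One partner is nitrous oxide, a chain of three atoms in which N7 stands between N3 and O9. It is drawn with a double bond on each side of N7, a formal positive charge on N7 and a formal negative charge on N3. The other partner is tert-butyl methacrylate, an alkene with C8 and C1 as its two carbons. C1 is a methylene end, with two hydrogens and no other group. C8 carries two substituents: a methyl group and the carbonyl carbon of the ester, whose single-bonded oxygen bears the tert-butyl group. What is new in the product is a ring of five atoms with no formal charge on any of them. C8 is now a ring carbon with no hydrogen, and C1 is now a ring methylene.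
Of this reaction's class 32 reactions are computed by us and summarised on a card (the numbers of one class's reactions, counted together); each is, as drawn, a 1,3-dipolar cycloaddition of nitrous oxide to an alkene; these reactions all pair nitrous oxide with N-allylmaleimide, or a monosubstituted or 1,1-disubstituted alkene; the card takes, of each reaction, the path that bonds the substituted carbon of the alkene to the oxygen end of the dipole. At ωB97M-V/def2-TZVP//B3LYP-D3(BJ)/def2-SVP in the gas phase, all energies are electronic; a barrier counts from the separated molecules. On the card the middle eight tenths of the barriers run from 27.0 kcal/mol to 28.4 kcal/mol, around a median of 27.8 kcal/mol. As an estimate for a member left out, the median of the others has a mean absolute error of 0.6 kcal/mol; for 97% of the members it lies within two kcal/mol. For this reaction the estimate, the median of the other members, is 27.8 kcal/mol. Computed, this reaction's barrier comes to 27.7 kcal/mol. Of the card's barriers eight in ten fill a range, and this one lies inside it. The estimate stands 0.1 kcal/mol too high, which is smaller than the 0.6 kcal/mol that the card errs by on the mean. At the saddle point, O9-C8 measures 2.11 Å to 2.23 Å in eight of ten of the card's reactions, 2.12 Å by the card's estimate and 2.16 Å in the calculation; N3-C1 measures 1.91 Å to 2.01 Å in eight of ten of the card's reactions, 1.97 Å by the card's estimate and 1.92 Å in the calculation.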